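Two molecules stand on the left of the arrow. In `c1csc([C:6]#[N+:5][O-:1])c1`, C6 carries the thiophene ring and is triple-bonded to N5, which bears a formal positive charge; N5 in turn holds O1, which bears a formal negative charge. In `C[C:4]#[C:9]Br`, the triple bond joins C4 and C9: C4 carries a methyl group and C9 carries a bromine atom. With the labels in place, the step is drawn as `c1csc([C:6]#[N+:5][O-:1])c1.C[C:4]#[C:9]Br>>C[c:4]1[o:1][n:5][c:6](-c2cccs2)[c:9]1Br`.

As drawn, from left to right, this step is a 1,3-dipolar cycloaddition of a nitrile oxide to an alkyne.

Two bonds form, C6-C9 and O1-C4. The oxygen O1 goes to the carbon with the methyl group, and C6, with its thiophene ring, goes to the carbon with the bromine. The product has a new ring, made of O1, N5, C6, C9 and C4, with the bromine on C9 between the two carbons that carry the other groups. Neither N5 nor O1 carries a formal charge there, and the thiophene ring is drawn alike on both sides. The drawings leave open where the saddle point lies on the way from one side to the other and how high the path runs.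

The setting, unless another is named: electronic energy, B3LYP-D3(BJ)/def2-SVP, the gas phase, with a barrier measured from the complex of the two partners. The bond orders are of Wiberg's kind, in the IAO basis.

The atoms to look at are C6 and C9, and O1 and C4, the pairs that the new bonds join. 4% into the stretch of the path in which the bonds change, the electronic energy at B3LYP-D3(BJ)/def2-SVP in the gas phase stands at 14.6 kcal/mol above the complex of the two partners; C6-C9 is 2.54 Å long (bond order 0.07), O1-C4 is 2.48 Å long (0.07).

Where does the transition state lie on this stretch? The transition state comes at 23% of the stretch of the path in which the bonds change.

How far have the bond changes come at that saddle point? Judged by how far the bond changes have come at the transition state, 18% on average (under 40% early, over 60% late), the transition state is early; the per cent of the stretch says where it lies on the way, which is another measure.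

And how high is the barrier at this saddle point? The calculation arrives at a barrier that comes to 18.3 kcal/mol in electronic energy above the complex of the two partners at B3LYP-D3(BJ)/def2-SVP in the gas phase. Beside it stands a barrier that comes to 19.9 kcal/mol in electronic energy above the complex of the two partners at ωB97M-V/def2-TZVP//B3LYP-D3(BJ)/def2-SVP in the gas phase.

The path runs in one stage. The ring atoms C6, C9, O1 and C4 are the ones to read once more.

How long are C6-C9 and O1-C4 once the stretch is almost over? 99% into the stretch of the path in which the bonds change, the electronic energy at B3LYP-D3(BJ)/def2-SVP in the gas phase stands at 57.8 kcal/mol below the complex of the two partners; C6-C9 is 1.48 Å long (bond order 1.15), O1-C4 is 1.46 Å long (1.04).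

The path goes on beyond the point at 99% of that stretch: the energy there is still 18.1 kcal/mol above the minimum at the product end of the path. For the step as a whole, the calculation finds a reaction energy of -75.9 kcal/mol in electronic energy between the minima at the two ends of the path at B3LYP-D3(BJ)/def2-SVP in the gas phase.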